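What barrier does `C[CH2:9]O.C[C:6](N)=[N+:7]=[CH-:4]>>C[CH:6](N)/[N:7]=[CH:4]\[CH:9](C)O` have in two kinds of calculation, and what do I allow for on a next step of its kind?

Start with the bonds: C9-C4 and C6-H9 have to be made, C9-H9 has to be broken, and C6-N7 drops to a single bond. A carbon-carbon bond forms, a carbon-hydrogen bond forms, a carbon-hydrogen bond breaks and a carbon-nitrogen double bond becomes a single bond: this step and the other members of its class, steps that start from two molecules, taken from a public data set and computed anew, share this pattern of bonds. The sorting looks at the changing bonds and at which of them share an atom, at nothing beyond in the molecules; the members hold up to 10 non-hydrogen atoms.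

Now look at the two molecules as drawn. The first is ethanol, and C9 is its methylene carbon: it carries the methyl group, the hydroxyl group and two hydrogens, and H9 is one of these two. The second molecule is an open chain of three atoms, C4, N7 and C6, joined by two double bonds. C4, at one end, bears one hydrogen and the formal negative charge. N7, in the middle, bears the formal positive charge and no hydrogen. C6, at the other end, bears a methyl group and an amino group. The two molecules become one neutral product, with no formal charge left on any atom. The new C9-C4 bond ties the carbon with the hydroxyl group to C4, which has its double bond to N7. The new C6-H9 bond makes C6 a saturated carbon, with H9, the methyl group, the amino group and N7 around it.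

Geometries from B3LYP-D3(BJ)/def2-SVP; on them electronic energies in the gas phase, barriers from the separated molecules. -5.9 kcal/mol: by so much this step's barrier moves from B3LYP/def2-SVP, 41.5 kcal/mol, to B3LYP-D3(BJ)/def2-SVP, 35.6 kcal/mol. That move has a median of -5.6 kcal/mol in its class (78 steps computed alike) and runs from -7.5 kcal/mol to -4.2 kcal/mol in eight of ten: this step lies inside that span. For a next step of this class computed alike, add the class's median to its barrier at B3LYP/def2-SVP and allow 1.9 kcal/mol either way for the barrier at B3LYP-D3(BJ)/def2-SVP: in the class itself that held for eight of ten or more of the steps. With nothing added this step's barrier at B3LYP/def2-SVP lies 5.9 kcal/mol from the one at B3LYP-D3(BJ)/def2-SVP; the class's median brings it to 35.9 kcal/mol, which is 0.3 kcal/mol off: within the allowance. This step is one of the 78 steps counted.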